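`C/[N+:3]([O-:5])=[CH:4]/c1cccc(Cl)c1.CC[C:1]#[CH:7]`

Two bonds have to be made here, C4-C7 and O5-C1, and the drawing breaks no bond outright: `C/[N+:3]([O-:5])=[CH:4]/c1cccc(Cl)c1.CC[C:1]#[CH:7]>>CC[C:1]1=[CH:7][C@@H:4](c2cccc(Cl)c2)[N:3](C)[O:5]1`. As drawn, from left to right, this step is a 1,3-dipolar cycloaddition of a nitrone to an alkyne.

Let us read the left side of the board atom by atom. In `C/[N+:3]([O-:5])=[CH:4]/c1cccc(Cl)c1` N3 carries the positive formal charge and a methyl group, O5 carries the negative formal charge, and C4 is doubly bonded to N3 and bears one hydrogen and the chlorinated phenyl ring. In `CC[C:1]#[CH:7]` the triple bond runs between C1 and C7; C1 bears the ethyl group and C7 bears a hydrogen. So the new bonds join O5 to the carbon with the ethyl group and C4 to the carbon with the hydrogen.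

On the right stands `CC[C:1]1=[CH:7][C@@H:4](c2cccc(Cl)c2)[N:3](C)[O:5]1`, which holds a five-membered ring. Walking round that ring we meet C1, C7, C4, N3 and O5 in turn, and O5 closes back on C1. C4-N3 drops to a single bond. C7-C1 is drawn triple on the left and double on the right. The formal charges on N3 and O5 are gone on the right, while C4 keeps the chlorinated phenyl ring, N3 its methyl group and C1 its ethyl group.

We write in the corner of the board the setting, unless another is named: electronic energy, B3LYP-D3(BJ)/def2-SVP, the gas phase, with a barrier measured from the complex of the two partners. Next to it we note that bond orders are Wiberg bond orders in the IAO basis.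

With that we can walk the path from its left end. Where does the transition state lie? The transition state is reached at 41% of the stretch of the path in which the bonds change. The atoms to look at there are C4 and C7, and O5 and C1: 41% into the stretch of the path in which the bonds change, the electronic energy at B3LYP-D3(BJ)/def2-SVP in the gas phase stands at 19.2 kcal/mol above the complex of the two partners; C4-C7 is 2.18 Å long (bond order 0.34), O5-C1 is 2.10 Å long (0.31).

How high is this saddle point? The calculation finds a barrier that comes to 19.2 kcal/mol in electronic energy above the complex of the two partners at B3LYP-D3(BJ)/def2-SVP in the gas phase. Next to that stands a barrier that comes to 21.1 kcal/mol in electronic energy above the complex of the two partners at ωB97M-V/def2-TZVP//B3LYP-D3(BJ)/def2-SVP in the gas phase.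

Is the transition state early or late? Early or late is judged here by the bond orders: on average the two forming bonds have come 32% of their way at the transition state (early under 40%, late over 60%), which makes it early; the place on the way, in per cent of the stretch, is a second measure. Along the path the bonds change in one stage.

Our eyes stay on C4-C7 and O5-C1 at one more point of the path: 74% into the stretch of the path in which the bonds change, the electronic energy at B3LYP-D3(BJ)/def2-SVP in the gas phase stands at 1.0 kcal/mol below the complex of the two partners; C4-C7 is 1.77 Å long (bond order 0.81), O5-C1 is 1.75 Å long (0.73). The path goes on beyond the point at 74% of that stretch: the energy there is still 35.9 kcal/mol above the minimum at the product end of the path. In the calculation the step has a -36.9 kcal/mol reaction energy in electronic energy between the minima at the two ends of the path at B3LYP-D3(BJ)/def2-SVP in the gas phase.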